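The bonds come first, and I read them off `COC(=O)[C:1]1=[C:9](c2cccc(OC)c2)[O:6][C:4](=[O:7])[C:5]1=[O:8]>>COC(=O)[C:1]([C:9](c1cccc(OC)c1)=[O:6])=[C:5]=[O:8].[C-:4]#[O+:7]`. O6-C4 breaks. C4-C5 breaks. No bond is drawn as forming. The reactant is drawn with a ring of five atoms, and its members in sequence are C1, C9, O6, C4 and C5. Both broken bonds end at C4, so that atom leaves the ring with O7 attached.

The step drawn here, read from left to right, is a loss of carbon monoxide from a furan-2,3-dione to an alpha-oxoketene.

Now I follow what remains. The ring is gone and an open chain is left. O6-C9 rises to a double bond, on the carbon that carries the methoxyphenyl ring. C1-C9 drops to a single bond. C5-C1 rises to a double bond, and C1 keeps the ester group. C4-O7 rises to a triple bond in the departing molecule. I have the drawn changes settled.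

Next come the open questions. How high is the saddle point of this loss? What does the step cost from one end of the path to the other? How far does each answer differ from level to level? I leave them open until I have numbers.

I need a level to start from. The saddle point and the minima on both sides were optimised at B3LYP-D3(BJ)/def2-SVP. Every other level here is a single point on those geometries. Unless something else is named, an energy here is an electronic energy at B3LYP-D3(BJ)/def2-SVP in the gas phase, and a barrier is counted from the reactant at its lowest located minimum.

How high, then? I start from the level of the geometry, and the calculation gives a barrier in electronic energy above the reactant at its lowest located minimum at B3LYP-D3(BJ)/def2-SVP in the gas phase that comes to 32.6 kcal/mol. I take that as my reference and go through the other levels by name. The first single point delivers a barrier in electronic energy above the reactant at its lowest located minimum at M06-2X/6-31G(d)//B3LYP-D3(BJ)/def2-SVP in the gas phase that comes to 32.7 kcal/mol. The second brings a barrier in electronic energy above the reactant at its lowest located minimum at ωB97X-D/def2-SVP//B3LYP-D3(BJ)/def2-SVP in the gas phase that comes to 36.4 kcal/mol. Now I keep that functional and take the other basis set. This third single point returns a barrier in electronic energy above the reactant at its lowest located minimum at ωB97X-D/def2-TZVP//B3LYP-D3(BJ)/def2-SVP in the gas phase that comes to 32.1 kcal/mol.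

Now the other end of the path, with the two products apart from each other. What does the step cost? I begin with a reaction energy of 23.2 kcal/mol in electronic energy between the separate, relaxed molecules of the two sides at B3LYP-D3(BJ)/def2-SVP in the gas phase. Beside it I write a reaction energy of 19.3 kcal/mol in electronic energy between the separate, relaxed molecules of the two sides at M06-2X/6-31G(d)//B3LYP-D3(BJ)/def2-SVP in the gas phase. The next entry is a reaction energy of 22.9 kcal/mol in electronic energy between the separate, relaxed molecules of the two sides at ωB97X-D/def2-SVP//B3LYP-D3(BJ)/def2-SVP in the gas phase. My last entry is a reaction energy of 15.9 kcal/mol in electronic energy between the separate, relaxed molecules of the two sides at ωB97X-D/def2-TZVP//B3LYP-D3(BJ)/def2-SVP in the gas phase.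

That leaves the barrier shifts, each level set against the one that made the geometry, in the same order as before. I begin with the pair that differs in functional and in basis set. In electronic energy in the gas phase, the change from B3LYP-D3(BJ)/def2-SVP to M06-2X/6-31G(d)//B3LYP-D3(BJ)/def2-SVP moves the barrier, counted from the reactant at its lowest located minimum, by 0.1 kcal/mol, which counts as about the same. The next pair shares its basis set. In electronic energy in the gas phase, the change from B3LYP-D3(BJ)/def2-SVP to ωB97X-D/def2-SVP//B3LYP-D3(BJ)/def2-SVP raises the barrier, counted from the reactant at its lowest located minimum, by 3.9 kcal/mol. I finish with the pair that has the other basis set again. In electronic energy in the gas phase, the change from B3LYP-D3(BJ)/def2-SVP to ωB97X-D/def2-TZVP//B3LYP-D3(BJ)/def2-SVP moves the barrier, counted from the reactant at its lowest located minimum, by 0.5 kcal/mol, which counts as about the same.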